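Exam question: for the step `CS[C:2](=[S:9])[O:4][C@:7](C)(CCOC(C)=O)[CH3:6]>>CS[C:2]([SH:9])=[O:4].CC(=O)OCC[C:7](C)=[CH2:6]`, describe what happens from the reactant end to the product end of the path, and state how high the barrier is and in which sequence the bonds change.

The bond H6-S9 has to be made, and the bonds H6-C6 and C7-O4 have to be broken. The reactant `CS[C:2](=[S:9])[O:4][C:7](C)([CH3:6])CCOC(C)=O` carries O4 between C2 and C7. C2 bears S9 through a double bond, and it also bears O4 and a methylthio group. C7 bears O4, C6, a methyl group and a two-carbon chain that ends in an acetate ester. C6 is a methyl carbon, and H6 is one of its hydrogens. The products are `CS[C:2](=[O:4])[SH:9]`, in which S9 holds the former H6, and the alkene `[CH2:6]=[C:7](C)CCOC(C)=O`, in which C6 and C7 are joined by a double bond. In the drawing, O4-C2 rises to a double bond, C2-S9 drops to a single bond and C6-C7 rises to a double bond. The step drawn here, read from left to right, is a Chugaev elimination. The reacting atoms H6, S9, C2, O4, C7 and C6 form a ring of six atoms at the transition state.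

The open matters are the sequence of the bond changes and the place of the transition state. As a convention, the level is B3LYP-D3(BJ)/def2-SVP in the gas phase, the energies are given in electronic energy and a barrier is counted from the minimum at the reactant end of the path, unless something else is named. For the bonds, the bond orders are of Wiberg's kind, in the IAO basis.

Do the bonds change together or one after the other? Along the path C7-O4 changes before H6-S9, and along the path C7-O4 changes before H6-C6. Along the path H6-C6 and H6-S9 change together. The path has a single stage. At what place on the path is each of the drawn bonds half changed? C7-O4 is half changed at 40% of the stretch of the path in which the bonds change, H6-C6 is half changed at 73% of that stretch, and H6-S9 is half changed at 74% of that stretch.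

The bond to look at on the climb is C7-O4. Once 23% of the stretch of the path in which the bonds change lies behind, the electronic energy at B3LYP-D3(BJ)/def2-SVP in the gas phase has come to 19.0 kcal/mol above the minimum at the reactant end of the path; H6-S9 measures 2.21 Å (bond order 0.07), H6-C6 measures 1.10 Å (0.85), C7-O4 measures 1.82 Å (0.59).

Where does the transition state lie? The transition state lies at 57% of the stretch of the path in which the bonds change. The calculation gives a barrier of 24.4 kcal/mol at B3LYP-D3(BJ)/def2-SVP in the gas phase, in electronic energy, above the minimum at the reactant end of the path. Beside it stands a barrier of 30.4 kcal/mol at ωB97M-V/def2-TZVP//B3LYP-D3(BJ)/def2-SVP in the gas phase, in electronic energy, above the minimum at the reactant end of the path. How far along are the bonds at that saddle point? Judged by how far the bond changes have come at the transition state, 42% on average (under 40% early, over 60% late), the transition state is central; the per cent of the stretch says where it lies on the way, which is another measure. And how does C7-O4 stand beside the two bonds to H6? At the transition state, H6-S9 is less advanced than C7-O4, and at the transition state, C7-O4 is further along than H6-C6.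

The atom to look at next is H6, which C6 gives up and S9 takes on. Once 75% of the stretch of the path in which the bonds change lies behind, the electronic energy at B3LYP-D3(BJ)/def2-SVP in the gas phase has come to 22.5 kcal/mol above the minimum at the reactant end of the path; H6-S9 measures 1.70 Å (bond order 0.49), H6-C6 measures 1.39 Å (0.43), C7-O4 measures 2.35 Å (0.08).

From the point at 75% of that stretch the energy has 19.6 kcal/mol yet to fall to the minimum at the product end of the path. The step as a whole has a reaction energy of 2.9 kcal/mol at B3LYP-D3(BJ)/def2-SVP in the gas phase, in electronic energy, between the minima at the two ends of the path.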